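What happens when the four-membered ring of this lactone comes apart, and how high is each barrier?

Let us start with the drawing, `C[C@:1]1(C(F)F)[CH2:9][C:6](=O)[O:5]1`. C1 carries a methyl group and a difluoromethyl group, and it is bonded to the ring oxygen O5 and to the methylene carbon C9. C6 is the carbonyl carbon, and it links O5 to C9. Nothing but hydrogen sits on C9.

The ring can split along two pairs of opposite bonds. One path is `C[C@:1]1(C(F)F)[CH2:9][C:6](=O)[O:5]1>>C[C:1](C(F)F)=[CH2:9].O=[C:6]=[O:5]`: C9-C6 and C1-O5 break, and the products are the alkene `[CH2:9]=[C:1](C)C(F)F` and carbon dioxide `O=[C:6]=[O:5]`. On that path C9-C1 rises to a double bond and O5-C6 rises to a double bond. The other path is `C[C@:1]1(C(F)F)[CH2:9][C:6](=O)[O:5]1>>C[C:1](C(F)F)=[O:5].O=[C:6]=[CH2:9]`: C9-C1 and O5-C6 break, and the products are the ketone `C[C:1](=[O:5])C(F)F` and the ketene `[CH2:9]=[C:6]=O`. On that path C9-C6 rises to a double bond and C1-O5 rises to a double bond. Each path breaks the two bonds that the other one keeps.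

What would one expect from the structures alone? The forecaster reasoned that carbon dioxide would be a very stable product and the ketene a much less stable one. The forecaster expected that the barriers would follow the stability of the products. The forecaster thought that the difluoromethyl group would penalise the carbon dioxide path somewhat and that this would narrow the gap. The forecaster expected that the loss of carbon dioxide would have the lower barrier, and it guessed the size of the gap.

What follows is electronic energy at ωB97M-V/def2-TZVP on geometries from B3LYP-D3(BJ)/def2-SVP in the gas phase wherever nothing else is named, with each barrier counted from the reactant at its lowest located minimum. On the order of the two paths, the blind forecast that the loss of carbon dioxide path would have the lower barrier holds: the barrier in electronic energy above the reactant at its lowest located minimum at ωB97M-V/def2-TZVP//B3LYP-D3(BJ)/def2-SVP in the gas phase on the loss of carbon dioxide path, 43.2 kcal/mol, is lower than that on the loss of a ketene path, 58.3 kcal/mol. The blind forecast of 9.0 kcal/mol for the gap by which the loss of carbon dioxide path would lie below the other, both barriers taken in electronic energy above the reactant at its lowest located minimum at ωB97M-V/def2-TZVP//B3LYP-D3(BJ)/def2-SVP in the gas phase, came out 6.1 kcal/mol too small.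

In the calculation, the barrier in electronic energy above the reactant at its lowest located minimum at ωB97M-V/def2-TZVP//B3LYP-D3(BJ)/def2-SVP in the gas phase of the loss of carbon dioxide path lies 15.1 kcal/mol below that of the loss of a ketene path, and the loss of carbon dioxide path is favoured over the loss of a ketene path, of the paths computed. Beside that pair of barriers stands a second pair. The barrier in electronic energy above the reactant at its lowest located minimum at B3LYP-D3(BJ)/def2-SVP in the gas phase on the loss of carbon dioxide path, 38.3 kcal/mol, is lower than that on the loss of a ketene path, 54.3 kcal/mol.

Now the two sets of products. The reaction energy in electronic energy between the separate, relaxed molecules of the two sides at ωB97M-V/def2-TZVP//B3LYP-D3(BJ)/def2-SVP in the gas phase on the loss of carbon dioxide path, -7.4 kcal/mol, is lower than that on the loss of a ketene path, 32.6 kcal/mol.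

Next come the transition states themselves, where each path has two bonds to break. Bond orders are Wiberg bond orders in the IAO basis and charges are IAO charges, at B3LYP-D3(BJ)/def2-SVP. One saddle point shows C9-C6 at 1.79 Å and C1-O5 at 2.14 Å at the transition state of the loss of carbon dioxide path. At the transition state of the loss of carbon dioxide path, C1-O5 is further along than C9-C6. The other saddle point shows C9-C1 at 2.27 Å and O5-C6 at 1.78 Å at the transition state of the loss of a ketene path. Along the reaction coordinate, the transition state is late in both paths.

Now the charges, taken atom by atom across the two paths. Start at the ring oxygen: the charge on O5 at the transition state of the loss of a ketene path, -0.40 e, is more positive than that at the transition state of the loss of carbon dioxide path, -0.52 e. For the carbonyl carbon, the charge on C6 at the transition state of the loss of a ketene path, 0.46 e, is more negative than that at the transition state of the loss of carbon dioxide path, 0.59 e. For the carbon with the two substituents, the charge on C1 at the transition state of the loss of a ketene path, 0.35 e, is more positive than that at the transition state of the loss of carbon dioxide path, 0.22 e. For the methylene carbon, the charge on C9 at the transition state of the loss of carbon dioxide path, -0.38 e, is more positive than that at the transition state of the loss of a ketene path, -0.47 e.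

Does the charge on C9 at the transition state go along with the barrier here?

In this pair the lower barrier in electronic energy above the reactant at its lowest located minimum at ωB97M-V/def2-TZVP//B3LYP-D3(BJ)/def2-SVP in the gas phase goes with the less negative charge on C9 at the transition state.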